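Start with what the drawing shows, `CC(=O)[N-:3][N+:7](C)=[CH2:1].C[C:2]#[C:6]Br>>CC(=O)[N:3]1[N:7](C)[CH2:1][C:2](C)=[C:6]1Br`: an acetyl group sits on N3, a methyl group sits on N7, and C1 is a methylene end carrying two hydrogens. That molecule is an open chain, with C1 double-bonded to N7 and N7 bonded to N3; it has a formal plus charge on N7 and a formal minus charge on N3. Its partner is a small bromoalkyne: C2 and C6 share the triple bond, C2 carries a methyl group and C6 carries bromine. The alkyne's two carbons bridge the two ends of the chain. C1-C2 forms between the methylene end and the methyl-bearing alkyne carbon, and N3-C6 forms between the acetyl-bearing nitrogen and the bromine-bearing carbon. In the same step, C1-N7 drops to a single bond and C2-C6 drops from triple to double. What is new in the product is a five-membered ring, closed through both new bonds, and neither nitrogen bears a formal charge any more.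

Of this reaction's class 30 reactions are computed by us and summarised on a card (the numbers of one class's reactions, counted together); each is, as drawn, a 1,3-dipolar cycloaddition of an azomethine imine to an alkyne; these reactions all pair an azomethine imine with ethyne or a disubstituted alkyne. At ωB97M-V/def2-TZVP//B3LYP-D3(BJ)/def2-SVP in the gas phase, all energies are electronic; a barrier counts from the separated molecules. Half of the card's barriers lie under 11.4 kcal/mol, half over it; the middle eight tenths reach from 8.5 kcal/mol to 13.8 kcal/mol. The card's test on itself: each member is left out in turn and given the median of the others; the mean absolute error is 1.9 kcal/mol, and 53% of the estimates lie within two kcal/mol. This reaction's own estimate, made without it, is 11.3 kcal/mol. The calculation on this reaction itself puts the barrier at 13.0 kcal/mol. Among the card's barriers this one lies inside the span that holds eight of ten. At 1.7 kcal/mol too low, the estimate's miss is about as large as the card's mean error of 1.9 kcal/mol. At the saddle point, eight of ten of the card's reactions show C1-C2 at 2.11 Å to 2.28 Å; estimate 2.17 Å, calculation 2.22 Å; eight of ten of the card's reactions show N3-C6 at 2.30 Å to 2.55 Å; estimate 2.39 Å, calculation 2.46 Å.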